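`CC(=O)Nc1c[c:7]([O:2][CH2:8][CH:10]=[CH2:1])[cH:9][cH:3][cH:5]1`

Start with what you can read off the drawing. The ring carbon C7 carries the ether oxygen O2, and O2 carries an allyl chain running C8, C10, C1, with C1 as its methylene end. Next to C7 stands C9, a ring carbon that bears a hydrogen, and beyond C9 come C3 and C5. An acetamido group sits on the ring carbon next to C5. Here is the step as drawn: `CC(=O)Nc1c[c:7]([O:2][CH2:8][CH:10]=[CH2:1])[cH:9][cH:3][cH:5]1>>CC(=O)NC1=C[C:7](=[O:2])[C@H:9]([CH2:1][CH:10]=[CH2:8])[CH:3]=[CH:5]1`. As drawn, from left to right, this step is a Claisen-type [3,3]-sigmatropic rearrangement of an allyl vinyl or allyl aryl ether, sulfide or amine.

Now read the bonds. C9-C1 forms and O2-C8 breaks. C7-O2 rises to a double bond, which gives the carbonyl group of the drawn product. C8-C10 rises to a double bond and C10-C1 drops to a single bond, which moves the alkene along the allyl chain. In the ring, C9-C7 and C9-C3 drop to single bonds and C3-C5 rises to a double bond. C9 now carries a hydrogen and the allyl chain, joined through C1.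

What would you expect from these structures alone? The forecaster reasoned that a pericyclic step would run through a single transition state and expected one stage. The forecaster argued that O2-C8 would be the weaker bond and that its cleavage would be aided by O2 becoming carbonyl-like. It expected O2-C8 to change before C9-C1. The forecaster judged that the transition state would be central. The forecaster also guessed a value for the barrier.

Now to the calculation, where the level is B3LYP-D3(BJ)/def2-SVP in the gas phase, the energies are given in electronic energy and a barrier is counted from the minimum at the reactant end of the path, unless something else is named. By bond order is meant the Wiberg bond order in the IAO basis, by charge the IAO charge. Keep your eye on C9-C1 and O2-C8. The point at 2% of the stretch of the path in which the bonds change has an electronic energy at B3LYP-D3(BJ)/def2-SVP in the gas phase of 12.1 kcal/mol above the minimum at the reactant end of the path, with 2.63 Å for C9-C1 (bond order 0.04), 1.48 Å for O2-C8 (0.89).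

Where does the transition state lie? The transition state is reached at 53% of the stretch of the path in which the bonds change. How far have the two bonds got there? The blind forecast that the transition state would be central holds: the two forming and breaking bonds have made 53% of their change in bond order at the transition state, on average: by that measure (under 40% early, over 60% late) it is central; where it lies on the way, in per cent of the stretch, is another measure. And the sequence of the two bonds? The blind forecast that O2-C8 would change before C9-C1 along the path holds: along the path C9-C1 lags behind O2-C8. O2-C8 reaches half of its change at 40% of the stretch of the path in which the bonds change, and C9-C1 reaches half of its change at 61% of that stretch. How many stages does the path have? The blind forecast that the path would run in one stage holds: the path has a single stage. Six of the eight labelled atoms form the ring at the saddle point, a chair.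

How high is the climb? The calculation gives a 38.8 kcal/mol barrier in electronic energy above the minimum at the reactant end of the path at ωB97M-V/def2-TZVP//B3LYP-D3(BJ)/def2-SVP in the gas phase. Beside it stands a 32.9 kcal/mol barrier in electronic energy above the minimum at the reactant end of the path at B3LYP-D3(BJ)/def2-SVP in the gas phase. The blind forecast of 32.0 kcal/mol for the barrier in electronic energy above the minimum at the reactant end of the path at B3LYP-D3(BJ)/def2-SVP in the gas phase came out 0.9 kcal/mol too low, which counts as a hit.

On the far side of the saddle, look at C9-C1 and O2-C8 once more. The point at 77% of the stretch of the path in which the bonds change has an electronic energy at B3LYP-D3(BJ)/def2-SVP in the gas phase of 27.3 kcal/mol above the minimum at the reactant end of the path, with 1.92 Å for C9-C1 (bond order 0.67), 2.32 Å for O2-C8 (0.11). The point at 77% of that stretch is not the path's end: its energy stands 18.3 kcal/mol above the minimum at the product end of the path. Then comes a reaction energy of 9.0 kcal/mol in electronic energy between the minima at the two ends of the path at B3LYP-D3(BJ)/def2-SVP in the gas phase.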